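`O=Cc1ccc(-[c:2]2[n:3][s:1][c:6](=O)[o:4]2)o1>>O=Cc1ccc([C:2]#[N+:3][S-:1])o1.O=[C:6]=[O:4]`

`O=[c:6]1[o:4][c:2](-c2ccc(-c3cc(F)cc(F)c3)o2)[n:3][s:1]1>>O=[C:6]=[O:4].Fc1cc(F)cc(-c2ccc([C:2]#[N+:3][S-:1])o2)c1`

Read from left to right, both reactions drawn here are of one class: each is a loss of carbon dioxide from a 1,3,4-oxathiazol-2-one to a nitrile sulfide.

The formyl member and the 3,5-difluorophenyl member share one reacting core: a five-membered ring in which S1 is bonded to N3 and C6, O4 is bonded to C6 and C2, and N3 is bonded to C2. C6 also carries a carbonyl oxygen outside the ring. C2 carries a furan ring through one of the two carbons next to the furan oxygen. In both reactions, two ring bonds break, C2-O4 and S1-C6, and no new bond forms between atoms that were apart. C6-O4 rises to a double bond, and C6 leaves with O4 and its carbonyl oxygen as carbon dioxide. The other product keeps the chain from C2 through N3 to S1, with C2-N3 drawn as a triple bond, a positive formal charge on N3 and a negative formal charge on S1. The furan stays on C2. The one group that is changed stands on the other carbon next to the furan oxygen: a formyl group in the formyl member, and in the 3,5-difluorophenyl member a phenyl ring that bears two fluorine atoms, with one ring carbon between the two fluorine-bearing carbons. The attached atom of that group stands four bonds from C2 by way of the furan oxygen, beyond the atoms next to the reacting ones.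

The level and the medium stay the same throughout: B3LYP-D3(BJ)/def2-SVP, in the gas phase; both members' barriers are counted from the reactant at its lowest located minimum; a gap is called only where it is larger than 1.0 kcal/mol; one set of geometries, from B3LYP-D3(BJ)/def2-SVP, serves both kinds of energy, and the harmonic frequencies come from there too; a free energy here means 298.15 K and an ideal gas at 1 atm for every molecule. In electronic energy the barrier is 35.9 kcal/mol for the formyl member and 35.4 kcal/mol for the 3,5-difluorophenyl member: the two lie 0.5 kcal/mol apart, too close to call. The barriers in free energy are 32.5 kcal/mol for the formyl member and 31.4 kcal/mol for the 3,5-difluorophenyl member; the gap is 1.1 kcal/mol, and the lower barrier is the 3,5-difluorophenyl member's. Going from electronic energy to free energy, the barrier of the formyl member moves by -3.4 kcal/mol, that of the 3,5-difluorophenyl member by -4.0 kcal/mol; the gap between the two, counted as the 3,5-difluorophenyl member's barrier less the formyl member's, changes from -0.5 kcal/mol to -1.1 kcal/mol, by 0.6 kcal/mol. Taking the counted pairs of the class together, 189 pairs of 157 reactions, a barrier's move has a median size of 3.3 kcal/mol, a gap's move one of 0.2 kcal/mol, and eight of ten gaps move by no more than 0.5 kcal/mol; the order that is called in electronic energy, in 73 pairs, stands in free energy in 64, is turned round in none and is too close to call in 9; this pair is among those counted. With a further pair of the class in view, the gap in free energy is estimated as the gap in electronic energy, plus or minus 0.5 kcal/mol in eight cases of ten; a single barrier is another matter: its median move, 3.3 kcal/mol, is at least twice the gap's, 0.2 kcal/mol; the 0.5 kcal/mol comes from the spread of the gaps' moves and says nothing of the error of the harmonic treatment. This pair's gap moves by 0.6 kcal/mol, beyond the allowance of 0.5 kcal/mol; in electronic energy the two are too close to call; in free energy the 3,5-difluorophenyl member has the lower barrier.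

How often such an estimate holds was counted on some computed cases of the class; for further cases it may hold less often.

Outside that comparison, on the same geometries, the more reliable ωB97M-V/def2-TZVP gives electronic barriers of 44.8 kcal/mol for the formyl member and 43.9 kcal/mol for the 3,5-difluorophenyl member.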